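Which bonds have to be made and broken in `C[C:9](=[O:10])[CH:4]=[C:2]=[O:5].C[CH:8]=[O:6]>>C[C:9]1=[CH:4][C:2](=[O:5])[O:6][C@H:8](C)[O:10]1`: are O10-C8 and C2-O6 the new ones?

The step drawn here, read from left to right, is a [4+2] cycloaddition of an alpha-oxoketene with a carbonyl compound to a 1,3-dioxin-4-one.

Yes, O10-C8 and C2-O6 are the two new bonds, and no pair of bonded atoms comes apart. What is lost is one bond from each of three double bonds. C8-O6 drops to a single bond. O10-C9 drops to a single bond. C4-C2 drops to a single bond. C9-C4 rises to a double bond. On the left stand two molecules. The ketene is an open chain: C9 carries a methyl group and O10, C4 carries one hydrogen, and C2 ends in O5. The aldehyde is acetaldehyde, whose C8 carries one hydrogen, one methyl group and O6. On the right stands one molecule, a six-membered ring of O10, C9, C4, C2, O6 and C8, with O5 as a carbonyl oxygen outside the ring on C2. C8 is a stereocentre, drawn as one configuration.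

Each reaction energy is taken between the separate, relaxed molecules of the two sides; only the level of the energy changes: the geometries are those of B3LYP-D3(BJ)/def2-SVP; the energies are electronic, in the gas phase.

This step's reaction energy reads -34.6 kcal/mol at B3LYP-D3(BJ)/def2-SVP and -27.5 kcal/mol at B3LYP-D3(BJ)/def2-TZVP: a shift of +7.1 kcal/mol.

For this class (473 counted steps), the median shift is +7.6 kcal/mol and eight of ten fall between +6.4 kcal/mol and +9.2 kcal/mol; among those counted, this step lies inside that span.

As to a further step of the class, the class's rule gives its reaction energy at B3LYP-D3(BJ)/def2-TZVP as the one at B3LYP-D3(BJ)/def2-SVP plus 7.6 kcal/mol, with a margin of 1.6 kcal/mol, as far as that span reaches from the median; what the margin covers is the shift's spread among the counted steps, not the error of either level.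

Applied to this step, the rule turns -34.6 kcal/mol into -27.0 kcal/mol (plus 7.6 kcal/mol); the value computed at B3LYP-D3(BJ)/def2-TZVP is -27.5 kcal/mol, a gap of 0.5 kcal/mol, inside the margin.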